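In `C[C:7](C)=[S+:6][O-:4].CC(C)[C:5]#[CH:3]>>CC(C)[C:5]1=[CH:3][C:7](C)(C)[S:6][O:4]1` two bonds have to be made, C7-C3 and O4-C5, while C7-S6 drops to a single bond and C3-C5 drops to a double bond. The step drawn here, read from left to right, is a 1,3-dipolar cycloaddition of a sulfine (a thiocarbonyl oxide) to an alkyne. The left side holds two molecules. The sulfine `C[C:7](C)=[S+:6][O-:4]` has a double bond between C7 and S6, and O4 is attached to S6 by a single bond; S6 bears the formal positive charge and O4 the formal negative charge. C7 carries two methyl groups, and the three atoms C7, S6 and O4 form a chain whose two ends, C7 and O4, are the atoms that take up the new bonds. The alkyne `CC(C)[C:5]#[CH:3]` is terminal: its triple bond joins C3, which bears a hydrogen, to C5, which bears an isopropyl group. Each end of that triple bond receives one new bond, C3 from C7 and C5 from O4. No bond of either molecule is lost outright. The right side holds one molecule, `CC(C)[C:5]1=[CH:3][C:7](C)(C)[S:6][O:4]1`, a neutral five-membered ring made up of C5, C3, C7, S6 and O4. The formal charges on S6 and O4 are gone on the product side. Both reaction energies are taken between the separate, relaxed molecules of the two sides, the reactant side's energy being taken off the product side's; the class is one in which two molecules become one; geometries, harmonic frequencies and energies are all computed at B3LYP-D3(BJ)/def2-SVP in the gas phase; free energies are for ideal gases at 298.15 K, each species at 1 atm. A correction of +17.5 kcal/mol leads from this step's reaction energy of -60.9 kcal/mol in electronic energy to -43.4 kcal/mol in free energy. The entropy term alone comes to +14.3 kcal/mol: the product is one molecule where two moved and turned freely, and that motion is now vibration; the rest of the correction, +3.2 kcal/mol, is zero-point energy and thermal enthalpy. Taking every class together, over 22,021 computed steps in which two molecules become one, none larger than 28 non-hydrogen atoms, the corrections have their median at +18.1 kcal/mol; +16.1 kcal/mol to +19.7 kcal/mol holds four in five; so a step of no known class is estimated by its electronic reaction energy plus 18.1 kcal/mol, with 2.0 kcal/mol as the margin. That count is mostly of cycloadditions, though, and a whole class of any kind can lie outside its margin, often at about 15 kcal/mol. Within the class, over 679 counted steps, the correction has its median at +17.8 kcal/mol; +16.3 kcal/mol to +19.2 kcal/mol holds four of five; this step lies inside that range. To estimate the reaction energy in free energy of a further step of this class, add 17.8 kcal/mol to its electronic reaction energy and allow 1.5 kcal/mol, that range's farthest reach from its median; both margins are on the correction between the two kinds of energy, neither on the level's own error. Here the rule by the count of molecules yields -42.8 kcal/mol and the calculation -43.4 kcal/mol: a gap of 0.6 kcal/mol, inside that rule's margin of 2.0 kcal/mol. By the class's median, -60.9 kcal/mol plus 17.8 kcal/mol, the estimate for this step is -43.1 kcal/mol: a gap of 0.3 kcal/mol to the computed -43.4 kcal/mol, inside the class's margin of 1.5 kcal/mol; here the class's rule comes nearer. The def2-SVP basis is too small for the bonds of oxidised sulfur. With the geometries unchanged, a better level, ωB97M-V/def2-TZVP, gives this step an electronic reaction energy of -49.6 kcal/mol.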